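Note to self on this step. The forecaster saw the drawn structures and which bonds change; it saw no energy and no length.

The step as drawn: `CC(C)(C)O[C@@:6](Oc1ccccc1)([N@H+:1](CC1CC1)[C@@H](c1cccc2ccccc12)c1c[nH]c2cc(Cl)ccc12)[O-:4].c1c[nH:5][c:8](cc1)=[O:3]>>O([C@:6]([OH:4])(OC(C)(C)C)[N:1]([C@@H](c1cccc2c1cccc2)c1c2c(cc(cc2)Cl)[nH]c1)CC1CC1)c1ccccc1.[c:8]1(cccc[n:5]1)[OH:3]`

On the left, C6 bears a tert-butoxy group, a phenoxy group, N1 and O4. O4 carries a formal minus charge. N1 carries a formal plus charge and holds H1, a cyclopropylmethyl group, and a carbon with a naphthyl ring and a chloroindole ring on it. The pyridone partner holds H5 on its ring nitrogen N5, and its oxygen O3 sits on C8. On the right, the former H5 is bonded to O4, the former H1 is bonded to O3, and both formal charges are gone. Two bonds form, O4-H5 and H1-O3, and two break, N1-H1 and N5-H5.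

The step is a proton relay by way of 2-pyridone that turns a zwitterionic tetrahedral adduct into the neutral one.

The forecaster reasoned that charges separated on nearby centres would be very costly. It concluded that neutralising them should release a great deal of energy. It mistakenly judged O4 to be a far stronger base than the pyridone nitrogen anion; in fact the positive N1 and the two other oxygens on C6 greatly weaken O4 as a base. The forecaster expected both transfers to run strongly downhill. It expected the reactants to lie tightly bound before the step. It expected the main cost to be a small compression of the ring and the loss of some soft motion. It reasoned that zero-point effects on the moving protons would reduce the free energy barrier further.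

On the geometry, the forecaster pictured H5 moving first to O4. It expected the bond from O4 to H5 to be nearly formed at the saddle point. It reasoned that O3 would then pull H1 away from N1. It expected H1 to be in flight at the saddle point and the forming bond from H1 to O3 to stay long.

The origin of energies and coordinates is a neural network potential, OrbMol v2.

Now the energies: the measure is gas-phase free energy (1 atm, 298 K, low modes after Grimme), from the reactant-side minimum, save where noted; in that minimum the molecules form one complex.

This step has a barrier that comes to 5.9 kcal/mol. The blind forecast of 3.0 kcal/mol for the barrier lies 2.9 kcal/mol under the calculated value. The barrier is that of a single starting conformer.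

Next, the geometry. The breaking bonds appear with N1-H1 at 1.04 Å in the path's first minimum and N5-H5 at 1.04 Å at the reactant end of the path. N5-H5 in the transition state, 1.59 Å, is longer than N1-H1, 1.22 Å.

For how far each bond has changed, one definition applies: the bond orders are Wiberg's, from GFN2-xTB. The two breaking bonds carry N1-H1 with a bond order of 0.52 at the transition state and N5-H5 with a bond order of 0.16. Among the bonds between heavier atoms, the computation returns C6-O4 with a bond order of 1.06, N1-C6 with a bond order of 0.87 and O3-C8 with a bond order of 1.28.

That leaves the two forming bonds. Their reference values are O4-H5 at 0.99 Å at the path's end and H1-O3 at 0.99 Å in the path's last minimum.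

For the bond to O4, the computed structure has O4-H5 with a bond order of 0.69 at the saddle point and O4-H5 at 1.03 Å in the transition state. The guess of 1.10 Å for O4-H5 is 0.07 Å longer than the calculated value.

The bond from H1 to O3 comes with H1-O3 with a bond order of 0.36 and H1-O3 at 1.31 Å at the transition state. The guess of 1.35 Å for H1-O3 is 0.04 Å longer than the calculated value. The potential stands in for ωB97M-V in def2-TZVPD. One shift fitted to DFT on like steps lowered the energy of the saddle point by three tenths of a kcal/mol.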